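Look at the reactant with me, `C/C=C(/C)[C:8](=[CH2:6])[N:3]([OH:5])[NH2:2]`, and read off what sits where. C8 is the inner carbon of a terminal double bond to the methylene carbon C6. On its other side C8 carries a propenyl group with a methyl branch, which takes no part in the bond changes. The third neighbour of C8 is N3, and N3 holds two things: the hydroxyl group O5-H5 and the amino nitrogen N2.

Now the product, `C/C=C(/C)[C:8]([CH3:6])([NH2:2])[N:3]=[O:5]`. What has changed? H5 has left the oxygen and sits on C6, which is now a methyl group. N2 has left N3 and sits on C8. In bond language: C6-H5 forms, C8-N2 forms, O5-H5 breaks and N3-N2 breaks. Along with that, C8-C6 drops to a single bond, and N3-O5 rises to a double bond, so the product carries a nitroso group on a carbon with four single bonds.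

How do the moving atoms arrange themselves on the way? At the saddle point the reacting atoms form a ring of six atoms.

You now have two questions that the drawing leaves open. How high is the barrier of a step that breaks two bonds and makes two others? And how far does that number depend on the level at which you ask for it? A word on conventions comes in here: the level is B3LYP-D3(BJ)/def2-SVP in the gas phase and the energies are given in electronic energy, unless something else is named; a barrier is counted from the minimum at the reactant end of the path.

The saddle point and the minima on both sides were optimised once, and every other level is a single point on those geometries. Start with the energy balance of the step, for which the optimised minima yield a -12.3 kcal/mol reaction energy in electronic energy between the minima at the two ends of the path at B3LYP-D3(BJ)/def2-SVP in the gas phase. Next, the barrier itself: on the geometries optimised at B3LYP-D3(BJ)/def2-SVP, the saddle point's and those of the minima on both sides, the barrier in electronic energy above the minimum at the reactant end of the path in the gas phase comes to 58.3 kcal/mol at B3LYP-D3(BJ)/def2-SVP, 58.9 kcal/mol at B3LYP/def2-SVP and 58.5 kcal/mol at M06-2X/def2-TZVP.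

What does the dispersion term contribute? Here at B3LYP-D3(BJ)/def2-SVP, in electronic energy, the D3(BJ) dispersion term moves the barrier, counted from the minimum at the reactant end of the path, by 0.7 kcal/mol, which counts as about the same. The reaction energy with that term left out comes as a -11.1 kcal/mol reaction energy in electronic energy between the minima at the two ends of the path at B3LYP/def2-SVP//B3LYP-D3(BJ)/def2-SVP in the gas phase.

And the third level? For the barrier, in electronic energy in the gas phase, the change from B3LYP-D3(BJ)/def2-SVP to M06-2X/def2-TZVP//B3LYP-D3(BJ)/def2-SVP moves the barrier, counted from the minimum at the reactant end of the path, by 0.3 kcal/mol, which counts as about the same. For the balance between the two ends, the single points give a -11.5 kcal/mol reaction energy in electronic energy between the minima at the two ends of the path at M06-2X/def2-TZVP//B3LYP-D3(BJ)/def2-SVP in the gas phase.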